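Question: for the cycloaddition `C1[CH:3]=[CH:4][CH:1]=[CH:6]1.O=[N+]([O-])[CH:9]=[CH2:2]>>O=[N+]([O-])[C@@H:9]1[C@@H:6]2C[C@@H:3]([CH:4]=[CH:1]2)[CH2:2]1`, how high is the barrier at each of the levels applied to the saddle point, and by how much does each differ from the level of the geometry?

Answer. Read the structures as drawn. In `C1[CH:3]=[CH:4][CH:1]=[CH:6]1` the four labelled carbons C3, C4, C1 and C6 carry two double bonds, C3-C4 and C1-C6, joined through C4-C1, and the two ends C3 and C6 are tied to each other by one unlabelled methylene group, which closes a five-membered ring. In `O=[N+]([O-])[CH:9]=[CH2:2]` the nitro group sits on C9, while C2 is a plain methylene end. In `O=[N+]([O-])[C@@H:9]1[C@@H:6]2C[C@@H:3]([CH:4]=[CH:1]2)[CH2:2]1` C3 is bonded to C2 and C6 to C9, so C3-C2 forms and C6-C9 forms. C3-C4 drops to a single bond, C1-C6 drops to a single bond, and C2-C9 drops to a single bond. C4-C1 rises to a double bond. The nitro group stays on C9, which in the product stands next to the bridgehead C6.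

At the saddle point the reacting atoms form a ring of six atoms, and the arrangement is exo. The saddle point and the minima on both sides were optimised at B3LYP-D3(BJ)/def2-SVP, and each other level is a single point on those structures. What does this level give for the barrier, and what do the other three give? A convention is needed for the energies: the level is B3LYP-D3(BJ)/def2-SVP in the gas phase and the energies are given in electronic energy, unless something else is named; a barrier is counted from the separated molecules.

Taking the geometry's own level to begin with, the calculation finds a 5.1 kcal/mol barrier in electronic energy above the separated molecules at B3LYP-D3(BJ)/def2-SVP in the gas phase. With the other double-zeta basis set named here, the result is a 12.9 kcal/mol barrier in electronic energy above the separated molecules at B3LYP/6-31G(d)//B3LYP-D3(BJ)/def2-SVP in the gas phase. The triple-zeta single point yields a 9.2 kcal/mol barrier in electronic energy above the separated molecules at B3LYP-D3(BJ)/def2-TZVP//B3LYP-D3(BJ)/def2-SVP in the gas phase. The fourth level returns an 11.1 kcal/mol barrier in electronic energy above the separated molecules at ωB97X-D/6-311+G(d,p)//B3LYP-D3(BJ)/def2-SVP in the gas phase.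

How much energy does the step release? The computed values begin with a -32.4 kcal/mol reaction energy in electronic energy between the separate, relaxed molecules of the two sides at B3LYP-D3(BJ)/def2-SVP in the gas phase. Next comes a -25.4 kcal/mol reaction energy in electronic energy between the separate, relaxed molecules of the two sides at B3LYP/6-31G(d)//B3LYP-D3(BJ)/def2-SVP in the gas phase. Then there is a -25.0 kcal/mol reaction energy in electronic energy between the separate, relaxed molecules of the two sides at B3LYP-D3(BJ)/def2-TZVP//B3LYP-D3(BJ)/def2-SVP in the gas phase. The list closes with a -34.7 kcal/mol reaction energy in electronic energy between the separate, relaxed molecules of the two sides at ωB97X-D/6-311+G(d,p)//B3LYP-D3(BJ)/def2-SVP in the gas phase.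

Now the shifts of the barrier against the geometry's own level, in the same order. In electronic energy in the gas phase, the change from B3LYP-D3(BJ)/def2-SVP to B3LYP/6-31G(d)//B3LYP-D3(BJ)/def2-SVP raises the barrier, counted from the separated molecules, by 7.8 kcal/mol. In electronic energy in the gas phase, the change from B3LYP-D3(BJ)/def2-SVP to B3LYP-D3(BJ)/def2-TZVP//B3LYP-D3(BJ)/def2-SVP raises the barrier, counted from the separated molecules, by 4.2 kcal/mol. In electronic energy in the gas phase, the change from B3LYP-D3(BJ)/def2-SVP to ωB97X-D/6-311+G(d,p)//B3LYP-D3(BJ)/def2-SVP raises the barrier, counted from the separated molecules, by 6.0 kcal/mol.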